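Which atoms react in this step, and which bonds change between them, read from the structures alone? In `Fc1c(F)c(F)c([C:10]2=[CH:6][CH2:7][CH:2]=[CH:11][CH2:8]2)c(F)c1F>>Fc1c(F)c(F)c(-[c:10]2[cH:6][cH:7][cH:2][cH:11][cH:8]2)c(F)c1F.[H][H]`, a pentafluorophenyl group sits on C10, which carries no hydrogen of its own and is bonded directly to the reacting carbon C8. The step drawn here, read from left to right, is a loss of dihydrogen from a cyclohexa-1,4-diene to an arene.

The reactant `Fc1c(F)c(F)c([C:10]2=[CH:6][CH2:7][CH:2]=[CH:11][CH2:8]2)c(F)c1F` is built from two six-membered rings joined by one carbon-carbon single bond. One ring is the pentafluorophenyl group, with a fluorine on each of its five free positions; none of its atoms carries a label, and none of its bonds is among those that change. The other ring runs from C10 through C6, C7, C2, C11 and C8 and back to C10. Its two double bonds are C6-C10 and C11-C2. C7 and C8 are its two methylene carbons, and each bears two hydrogens, of which one is named here after its carbon: H7 on C7, H8 on C8. C6, C2 and C11 bear one hydrogen each. Two ring atoms separate C7 from C8 on either side, C6 and C10 on one and C2 and C11 on the other. No fluorine stands on any atom of this ring.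

The C7-H7 and C8-H8 bonds break, and H7 and H8 are joined by the one new bond, H7-H8. The other hydrogen on each methylene carbon stays in place. C7-C6, C7-C2, C10-C8 and C8-C11, drawn single in the reactant, gain double-bond character. C6-C10 and C11-C2, drawn double there, become ring bonds of the arene. What is new in the arene `Fc1c(F)c(F)c(-[c:10]2[cH:6][cH:7][cH:2][cH:11][cH:8]2)c(F)c1F` is this second benzene ring, in which C7 and C8 bear one hydrogen each, and beside it stands dihydrogen, `[H][H]`.

B3LYP-D3(BJ)/def2-SVP, gas phase, for energies, geometries and harmonic frequencies alike; in this class one molecule passes through the saddle point, and both barriers count from the reactant at its lowest located minimum. Zero-point energy is what a molecule's vibrations keep at absolute zero; a barrier takes in its change from starting point to saddle point. 45.9 kcal/mol in electronic energy, 41.5 kcal/mol with zero-point energy: a correction of -4.4 kcal/mol. Over 74 counted reactions of the class: a median of -4.6 kcal/mol, -5.0 kcal/mol to -4.4 kcal/mol for four in five. A margin of 0.4 kcal/mol around the electronic barrier less 4.6 kcal/mol took in at least four in five of these reactions: keep it for a further reaction. What the median correction gives here, 41.3 kcal/mol, misses the computed 41.5 kcal/mol by 0.2 kcal/mol: inside the margin.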